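`C[CH:4]=[CH2:6].COc1ccc([C:9](=[O:5])[O:8][OH:2])cc1>>C[C@H:4]1[CH2:6][O:2]1.COc1ccc([C:9]([OH:5])=[O:8])cc1`

`C[CH:4]=[CH2:6].N#Cc1ccc([C:9](=[O:5])[O:8][OH:2])cc1>>C[C@@H:4]1[CH2:6][O:2]1.N#Cc1ccc([C:9]([OH:5])=[O:8])cc1`

The two reactions shown share their class: either one, taken from left to right as drawn, is an epoxidation of an alkene by a peracid (the Prilezhaev reaction).

Notes for later: the single change between the two structures is the group on C9, a 4-methoxyphenyl group in the 4-methoxyphenyl member (top line) and a 4-cyanophenyl group in the 4-cyanophenyl member (bottom line). The epoxides are drawn as mirror images, but the hand is arbitrary: each reaction gives both enantiomers.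

Left-hand side, both members: propene, with its double bond C6-C4, and a peracid, in which C9 has a double bond to O5 and a single bond to O8, and the chain runs on from O8 through O2 to H2. Right-hand side: an epoxide, a three-membered ring of C4, C6 and O2 with the methyl group on C4, and a carboxylic acid, in which C9 has a double bond to O8 and a single bond to O5, and O5 carries the former H2.

New bonds: C6-O2, C4-O2 and H2-O5. Gone: O2-H2 and O2-O8. C6-C4 drops to a single bond, C9-O5 drops to a single bond, and O8-C9 rises to a double bond.

On the left-hand side the changed group sits on C9 of the peracid, an atom whose bonds change; its methoxy or cyano substituent stands further off, on the ring carbon opposite the one bonded to C9. On the right-hand side the group sits on C9 of the carboxylic acid, and the epoxide carries none of it.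

The reaction energies compared are electronic ones, for the gas phase; the four numbers rest on the structures optimised at B3LYP-D3(BJ)/def2-SVP; either member's reaction energy is a difference between the separate, relaxed molecules of the two sides: right-hand side less left-hand side; two reaction energies within 1.0 kcal/mol of each other are too close to call; otherwise the more negative one is named as the lower.

Taken at B3LYP-D3(BJ)/def2-SVP, the reaction energy is -48.3 kcal/mol in the 4-methoxyphenyl member's case and -49.4 kcal/mol in the 4-cyanophenyl member's: the 4-cyanophenyl member is lower in reaction energy by 1.1 kcal/mol.

For the reaction energy at ωB97M-V/def2-TZVP the calculation returns -50.2 kcal/mol for the 4-methoxyphenyl member and -51.2 kcal/mol for the 4-cyanophenyl member: too close to call, the difference being 1.0 kcal/mol.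

The 4-cyanophenyl member's reaction energy less the 4-methoxyphenyl member's equals the energy of an exchange on paper, in which the 4-cyanophenyl member's reaction runs forwards and the 4-methoxyphenyl member's backwards.

On going from B3LYP-D3(BJ)/def2-SVP to ωB97M-V/def2-TZVP the reaction energy of the 4-methoxyphenyl member shifts by -1.9 kcal/mol, the one of the 4-cyanophenyl member by -1.8 kcal/mol; the difference reads -1.1 kcal/mol at B3LYP-D3(BJ)/def2-SVP and -1.0 kcal/mol at ωB97M-V/def2-TZVP and so changes by 0.1 kcal/mol.

For this class the count runs over 756 pairs, which draw on 492 reactions: 0.2 kcal/mol is the median size of a difference's change, 1.8 kcal/mol that of a reaction energy's shift; in eight pairs out of ten the change is 0.5 kcal/mol or less; for the 418 pairs that can be ranked at B3LYP-D3(BJ)/def2-SVP, the ranking at ωB97M-V/def2-TZVP is the same in 390, reversed in none and too close to call in 28; this pair was itself counted for the class.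

If a pair is a new one of this class, the difference at B3LYP-D3(BJ)/def2-SVP is kept as the estimate at ωB97M-V/def2-TZVP, with 0.5 kcal/mol either way covering eight cases out of ten; the lower member stays the lower in 390 of 418 pairs that can be ranked; for a single reaction energy the median shift is 1.8 kcal/mol: at least twice a difference's 0.2 kcal/mol; the counts compare one setting with the other and give no verdict on either level.

For this pair the rule is off by 0.1 kcal/mol, a miss within the 0.5 kcal/mol that covers eight pairs in ten; at B3LYP-D3(BJ)/def2-SVP the lower reaction energy belongs to the 4-cyanophenyl member; at ωB97M-V/def2-TZVP the call is too close.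

How often such an estimate holds was counted on some computed cases of the class; for further cases it may hold less often.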